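A ring of six atoms holds every bond that changes at the saddle point of `C#[C:8][N:1](C)C.C[CH2:9][OH:5]>>C[CH:9]=[O:5].C[NH:1]C.C#[CH:8]`. Going round that ring, one meets C8, N1, H5, O5, C9 and H9. What can be read from the drawing alone? N1-C8 breaks. O5-H5 breaks and H5-N1 forms, C9-H9 breaks and H9-C8 forms, and C9-O5 rises to a double bond. Three bonds break, two form; two molecules enter and three leave.

The drawing leaves two matters open. How much energy does the step demand, and what does a change of level do to that number? Before any number, one must know where the structures come from: the saddle point and the minima on both sides were optimised at B3LYP-D3(BJ)/def2-SVP in gas phase, and each further level here is a single point on those structures. Unless something else is named, an energy here is an electronic energy at B3LYP-D3(BJ)/def2-SVP in the gas phase, and a barrier is counted from the separated molecules.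

How high, then, is the saddle point, and what lies between the two sides once all the molecules have relaxed? The geometry's own level answers with a barrier in electronic energy above the separated molecules at B3LYP-D3(BJ)/def2-SVP in the gas phase that comes to 49.7 kcal/mol. Beside it stands a 13.8 kcal/mol reaction energy in electronic energy between the separate, relaxed molecules of the two sides at B3LYP-D3(BJ)/def2-SVP in the gas phase.

What becomes of these two numbers when the dispersion term is taken away and the basis set stays? The step then shows a barrier in electronic energy above the separated molecules at B3LYP/def2-SVP//B3LYP-D3(BJ)/def2-SVP in the gas phase that comes to 56.2 kcal/mol. Its counterpart for the two sides is a 10.8 kcal/mol reaction energy in electronic energy between the separate, relaxed molecules of the two sides at B3LYP/def2-SVP//B3LYP-D3(BJ)/def2-SVP in the gas phase. How large is the effect of that term on the barrier? At B3LYP-D3(BJ)/def2-SVP, in electronic energy, the D3(BJ) dispersion term lowers the barrier, counted from the separated molecules, by 6.5 kcal/mol.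

One question is left: what does another functional with another basis set give on these same structures? The level to try is ωB97M-V/def2-TZVP. Here the step carries a barrier in electronic energy above the separated molecules at ωB97M-V/def2-TZVP//B3LYP-D3(BJ)/def2-SVP in the gas phase that comes to 60.1 kcal/mol. For the two sides there is a 10.5 kcal/mol reaction energy in electronic energy between the separate, relaxed molecules of the two sides at ωB97M-V/def2-TZVP//B3LYP-D3(BJ)/def2-SVP in the gas phase. And the shift against the geometry's own level? Set against B3LYP-D3(BJ)/def2-SVP, ωB97M-V/def2-TZVP//B3LYP-D3(BJ)/def2-SVP raises the barrier, counted from the separated molecules, by 10.4 kcal/mol, both in electronic energy in the gas phase.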